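Begin with what the drawing shows, group by group: `CC[B:5](CC)[CH2:9]/[CH:8]=[CH:2]/c1ccoc1>>CC[B:5](CC)[C@@H:2](c1ccoc1)[CH:8]=[CH2:9]`. On the left, B5 carries two ethyl groups and the methylene carbon C9. C9 is bonded to C8, C8 is double-bonded to C2, and C2 bears the furan ring. What do you see on the right? B5 sits on C2, beside that furan ring, and C8 and C9 make up a vinyl group. So B5-C2 forms and B5-C9 breaks in the same step, C9-C8 rises to a double bond, and C8-C2 drops to a single bond. As drawn, from left to right, this step is a 1,3-borotropic shift of an allylboron compound.

Now, what do you quote as the barrier of this step? How many numbers belong to one saddle point, and where does each count begin?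

Fix the ground first. The level is ωB97M-V/def2-TZVP//B3LYP-D3(BJ)/def2-SVP in the gas phase and the energies are given in electronic energy, unless something else is named; a barrier is counted from the reactant at its lowest located minimum. On that footing the step has a barrier in electronic energy above the reactant at its lowest located minimum at ωB97M-V/def2-TZVP//B3LYP-D3(BJ)/def2-SVP in the gas phase that comes to 13.0 kcal/mol. Bring in the zero-point energy, and you read a barrier in electronic energy with zero-point energy above the reactant at its lowest located minimum at ωB97M-V/def2-TZVP//B3LYP-D3(BJ)/def2-SVP in the gas phase that comes to 13.6 kcal/mol. What about enthalpy? The calculation gives a barrier in enthalpy above the reactant at its lowest located minimum at ωB97M-V/def2-TZVP//B3LYP-D3(BJ)/def2-SVP in the gas phase that comes to 12.8 kcal/mol. Going from electronic energy to enthalpy at B3LYP-D3(BJ)/def2-SVP in the gas phase moves the barrier, counted from the reactant at its lowest located minimum, by 0.2 kcal/mol, which counts as about the same.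

Next comes free energy, with each vibration treated as harmonic. Here you meet a barrier in free energy (harmonic, 1 atm) above the reactant at its lowest located minimum at ωB97M-V/def2-TZVP//B3LYP-D3(BJ)/def2-SVP in the gas phase that comes to 15.8 kcal/mol. Going from electronic energy to free energy (harmonic, 1 atm) at B3LYP-D3(BJ)/def2-SVP in the gas phase raises the barrier, counted from the reactant at its lowest located minimum, by 2.8 kcal/mol.

What of the soft vibrations? The treatment of low modes after Grimme gives each vibration an entropy between that of a harmonic oscillator and that of a free rotor, nearer the rotor the softer the vibration, while zero-point energy and enthalpy stay harmonic. This treatment leaves the step with a barrier in free energy (low modes after Grimme, 1 atm) above the reactant at its lowest located minimum at ωB97M-V/def2-TZVP//B3LYP-D3(BJ)/def2-SVP in the gas phase that comes to 14.9 kcal/mol.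

And the standard state? Switch it, and the harmonic treatment shows a barrier in free energy (harmonic, 1 M) above the reactant at its lowest located minimum at ωB97M-V/def2-TZVP//B3LYP-D3(BJ)/def2-SVP in the gas phase that comes to 15.8 kcal/mol. With the low modes after Grimme, that switch brings a barrier in free energy (low modes after Grimme, 1 M) above the reactant at its lowest located minimum at ωB97M-V/def2-TZVP//B3LYP-D3(BJ)/def2-SVP in the gas phase that comes to 14.9 kcal/mol.

From where else can you count? The reactant end of the path is a starting point of its own. From there the saddle point stands at a barrier in electronic energy above the minimum at the reactant end of the path at ωB97M-V/def2-TZVP//B3LYP-D3(BJ)/def2-SVP in the gas phase that comes to 10.6 kcal/mol.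

Where does the step lead? The step has a reaction energy in electronic energy between the minima at the two ends of the path at ωB97M-V/def2-TZVP//B3LYP-D3(BJ)/def2-SVP in the gas phase that comes to 2.1 kcal/mol. It also has a reaction energy in electronic energy between the minima at the two ends of the path at B3LYP-D3(BJ)/def2-SVP in the gas phase that comes to 4.1 kcal/mol.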